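The forecaster reasoned that the hydroxyl hydrogen of `C[C@@H](CO)NC=O` would have to be handed over to the formyl carbon within a ring of six reacting atoms. With labels the whole change reads `C[C@H:5]([NH:7][CH:1]=O)[CH2:8][OH:3]>>[H]/[N:7]=[CH:5]\C.[O:3]=[CH2:8].O=[CH2:1]`. The ring runs through O3, C8, C5, N7, C1 and H3. In it C1-H3 forms, while O3-H3, C5-C8 and N7-C1 each break. Three molecules leave: the imine `[H]/N=C\C` and two molecules of `C=O`.

How costly should this be? The forecaster argued that the delocalization of the amide would have to be given up when H3 arrives at C1. It thought that this carbon would be a reluctant place for a protic hydrogen. It reasoned that two strong single bonds would break at once, and that only the new double bonds of the small fragments would pay for them. A high barrier was therefore expected.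

Where on the path should the saddle point lie? The forecaster expected a large energy cost for the step as a whole. It concluded that the transition state should therefore look like the products. The hydrogen was expected to stand fairly close to C1, in a bond longer than an ordinary one of its kind. The amide bond N7-C1 was expected to be stretched substantially, with the fragments largely made.

What does the geometry look like in the calculation? The located saddle point has a single imaginary frequency of 1043i cm-1, and its changing bonds stand at 1.28 Å for C1-H3 and 1.40 Å for O3-H3 and 2.44 Å for C5-C8 and 1.47 Å for N7-C1 at the transition state. For reference, the starting minimum has N7-C1 at 1.35 Å at the reactant end of the path, and the calculation gives C1-H3 at 1.11 Å at the product end of the path.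

Which motion carries the system over the top? In the calculation, of the stretching of the four forming and breaking bonds in the imaginary mode, O3-H3 makes up 62%, and of the stretching of the four forming and breaking bonds in the imaginary mode, C1-H3 makes up 36%.

How far has each bond come? A word on the measures is needed here: the charges are IAO charges and the bond orders are of Wiberg's kind, in the IAO basis, at B3LYP-D3(BJ)/def2-SVP. By these measures, C5-C8 has covered 75% of the way to its product bond order at the transition state, and N7-C1 has covered 32% of the way to its product bond order. For the hydrogen, C1-H3 has covered 57% of the way to its product bond order. Over the whole set, the four forming and breaking bonds have made 57% of their change in bond order on average.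

What is the sequence? According to the calculation, the path has a single stage. Within it, along the path O3-H3 and C1-H3 change together, and along the path C5-C8 changes before N7-C1.

How high is the top? On the convention: barriers are counted from the minimum at the reactant end of the path; unless something else is named they are given in electronic energy, in the gas phase, at ωB97M-V/def2-TZVP//B3LYP-D3(BJ)/def2-SVP. The calculation gives a 92.9 kcal/mol barrier in electronic energy above the minimum at the reactant end of the path at ωB97M-V/def2-TZVP//B3LYP-D3(BJ)/def2-SVP in the gas phase. The far end of the path is reached with a reaction energy of 53.8 kcal/mol in electronic energy between the minima at the two ends of the path at ωB97M-V/def2-TZVP//B3LYP-D3(BJ)/def2-SVP in the gas phase.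

Now the guesses, one at a time. On the height: the blind forecast of 58.0 kcal/mol for the barrier in electronic energy above the minimum at the reactant end of the path at ωB97M-V/def2-TZVP//B3LYP-D3(BJ)/def2-SVP in the gas phase came out 34.9 kcal/mol too low.

On the place of the saddle point: the blind forecast that the transition state would be late does not hold: this is a central transition state.

On the new bond to hydrogen: the blind forecast of 1.35 Å for C1-H3 at the transition state came out 0.07 Å too long, which counts as a hit.

On the amide bond: the forecast of 2.00 Å for N7-C1 came out 0.53 Å too long.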